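Question: which bonds are made and broken in `[N-:7]=[N+:8]=[O:4].COC(=O)c1ccc([C:3]#[C:1]C)cc1>>COC(=O)c1ccc(-[c:3]2[n:7][n:8][o:4][c:1]2C)cc1`, and what stands at each reacting atom?

As drawn, from left to right, this step is a 1,3-dipolar cycloaddition of nitrous oxide to an alkyne.

The bonds to be made are O4-C1 and N7-C3. The bonds that give up bond order are O4-N8 and C1-C3, and no drawn bond is severed outright. In nitrous oxide, N8 is the central atom, with a double bond to each neighbour; it bears a formal positive charge. N7 is the terminal nitrogen and bears a formal negative charge, and O4 is the terminal oxygen. The alkyne has its triple bond between C1 and C3. C1 carries a methyl group. C3 carries a benzene ring, and the ring position para to C3 holds a methyl ester group. The new bonds fix the orientation of the addition: the terminal oxygen is joined to the carbon with the methyl group, and the terminal nitrogen to the carbon with the benzene ring. O4-N8 drops to a single bond. C1-C3 is a triple bond in the alkyne and a ring bond in the product. The product is a neutral molecule with a five-membered ring, which runs C3, N7, N8, O4, C1 and back to C3. At the saddle point the reacting atoms form a ring of five atoms.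

The geometries are those optimised in the gas phase, and a solvent model enters by single-point energies on them; barriers are told in electronic energy, at B3LYP-D3(BJ)/def2-SVP; every barrier is taken from the separated molecules. For this step a barrier of 25.0 kcal/mol in the gas phase stands beside one of 25.9 kcal/mol in a conductor-like polarizable continuum model of toluene: a change of +0.9 kcal/mol. Across the 119 steps counted in this class, eight of ten shifts lie from +0.8 kcal/mol to +1.3 kcal/mol, around a median of +1.0 kcal/mol; this step is one of the counted; it lies within that span. Where a further step of this class comes in, the estimate of the barrier in the conductor-like model of toluene is the value in the gas phase plus 1.0 kcal/mol, in most cases within 0.3 kcal/mol, the span's greatest distance from the median; the margin is as wide as the shift scatters in the class and says nothing of a model's accuracy. For the step at hand, 25.0 kcal/mol plus 1.0 kcal/mol gives 26.0 kcal/mol; the barrier computed in the conductor-like model of toluene is 25.9 kcal/mol; the two lie 0.1 kcal/mol apart, inside the margin; the barrier in the gas phase, left as it is, lies 0.9 kcal/mol from the value computed in the conductor-like model of toluene.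

How often such an estimate holds was counted on some computed cases of the class; for further cases it may hold less often.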